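The cyclopropyl member is `CC(C)/[CH:1]=[S+:4]/[O-:8].C1CC1[CH:6]=[CH2:7]>>CC(C)[C@@H:1]1[S:4][O:8][CH2:7][C@H:6]1C1CC1`, and the 2-thienyl member is `CC(C)/[CH:1]=[S+:4]/[O-:8].c1csc([CH:6]=[CH2:7])c1>>CC(C)[C@H:1]1[S:4][O:8][CH2:7][C@@H:6]1c1cccs1`. As drawn, from left to right, either reaction is a 1,3-dipolar cycloaddition of a sulfine (a thiocarbonyl oxide) to an alkene.

The sulfine is the same molecule in both members: C1 carries an isopropyl group and one hydrogen and is double-bonded to S4, and S4 carries O8, with a formal plus charge on sulfur and a formal minus charge on oxygen. The alkene partner in both members has a terminal methylene, C7, double-bonded to C6, and C6 carries one hydrogen and one further group. In both members two bonds form: C1-C6 joins the sulfine's carbon to the inner alkene carbon, and O8-C7 joins the sulfine's oxygen to the methylene end. C1-S4 drops to a single bond, and C6-C7 drops to a single bond. The one group that is changed is the group on C6, an atom that takes on one of the new bonds. In the cyclopropyl member it is a three-membered carbon ring; in the 2-thienyl member it is a five-membered thiophene ring, attached through the carbon next to its sulfur. Each product is a saturated five-membered ring of C1, S4, O8, C7 and C6, with no formal charges left. The isopropyl group stands on C1 and the changed group on the neighbouring C6, and both these carbons are drawn as stereocentres.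

All barriers here are electronic energies from one level, B3LYP-D3(BJ)/def2-SVP; a gap is called only where it is larger than 1.0 kcal/mol; the two barriers have the same kind of zero: the separated molecules; the geometries come from the gas phase for both media. In the gas phase one finds a barrier of 12.2 kcal/mol for the cyclopropyl member and of 8.3 kcal/mol for the 2-thienyl member, a gap of 3.9 kcal/mol with the 2-thienyl member as the lower. In a conductor-like polarizable continuum model of acetonitrile the calculation gives 14.5 kcal/mol for the cyclopropyl member and 11.2 kcal/mol for the 2-thienyl member: the two lie 3.3 kcal/mol apart, and the 2-thienyl member has the lower barrier. Set against the gas phase, the conductor-like model of acetonitrile moves the cyclopropyl member's barrier by +2.3 kcal/mol and the 2-thienyl member's by +2.9 kcal/mol; taken as the 2-thienyl member's barrier less the cyclopropyl member's, the gap is -3.9 kcal/mol in the gas phase and -3.3 kcal/mol in the conductor-like model of acetonitrile, a move of 0.6 kcal/mol. For the 436 pairs counted in this class, which 356 reactions make up, barriers move by 2.2 kcal/mol in the median, gaps by 0.7 kcal/mol, each taken without its sign; in eight of ten pairs the gap moves by 1.1 kcal/mol at most; where the gap is called in the gas phase, in 297 pairs, the order holds in the conductor-like model of acetonitrile in 252, turns in none and is too close to call in 45; this pair is among those counted. As for a further pair of this class, the gap in the conductor-like model of acetonitrile is usually found within 1.1 kcal/mol of the gap in the gas phase; against a gap's 0.7 kcal/mol, a barrier's own median move is 2.2 kcal/mol: twice as much or more; the 1.1 kcal/mol comes from the spread of the gaps' moves and says nothing of the error of the continuum model. With 0.6 kcal/mol, the move of this pair's gap lies within the allowance of 1.1 kcal/mol; the 2-thienyl member has the lower barrier in the gas phase and in the conductor-like model of acetonitrile alike: the order holds.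

How often such an estimate holds was counted on some computed cases of the class; for further cases it may hold less often.

Each member's transition state is the exo one; the endo paths are not compared here. Oxidised sulfur needs a larger basis than def2-SVP. The gas-phase barriers are better taken from ωB97M-V/def2-TZVP, which on the same geometries gives 23.4 kcal/mol for the cyclopropyl member and 20.2 kcal/mol for the 2-thienyl member.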